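Let us start with what is on the board: `CC(=O)OCC[S:8]C.N#C[CH2:6][Br:2]>>CC(=O)OCC[S@+:8](C)[CH2:6]C#N.[Br-:2]`. S8 carries a methyl group and a two-carbon chain that ends at the oxygen of an ester group. C6 carries Br2, a cyano group and two hydrogens. S8-C6 forms and C6-Br2 breaks, so the sulfur ends with three carbon neighbours and a positive formal charge, and Br2 leaves as bromide. The step drawn here, read from left to right, is a bimolecular alkylation of a sulfide by an alkyl halide to a sulfonium salt.

How high is the saddle point between these two ends? And when we say "the barrier", which kind of energy do we mean, and where do we put the zero? We need a convention before we write down any number. Barriers are counted from the separated molecules; unless something else is named they are given in electronic energy, in a conductor-like polarizable continuum model of acetonitrile, at ωB97M-V/def2-TZVP//B3LYP-D3(BJ)/ma-def2-SVP (with p functions on hydrogen); the geometries were optimised in that medium too.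

We begin with the bare electronic energy, where the calculation has a barrier in electronic energy above the separated molecules at ωB97M-V/def2-TZVP//B3LYP-D3(BJ)/ma-def2-SVP (with p functions on hydrogen) in a conductor-like polarizable continuum model of acetonitrile that comes to 17.8 kcal/mol. Next to it we write a barrier in electronic energy with zero-point energy above the separated molecules at ωB97M-V/def2-TZVP//B3LYP-D3(BJ)/ma-def2-SVP (with p functions on hydrogen) in a conductor-like polarizable continuum model of acetonitrile that comes to 18.2 kcal/mol. Enthalpy is the next entry, with a barrier in enthalpy above the separated molecules at ωB97M-V/def2-TZVP//B3LYP-D3(BJ)/ma-def2-SVP (with p functions on hydrogen) in a conductor-like polarizable continuum model of acetonitrile that comes to 18.3 kcal/mol. Now we turn to free energy, and the board gets a barrier in free energy (harmonic, 1 atm) above the separated molecules at ωB97M-V/def2-TZVP//B3LYP-D3(BJ)/ma-def2-SVP (with p functions on hydrogen) in a conductor-like polarizable continuum model of acetonitrile that comes to 30.6 kcal/mol. Changing the treatment of the low modes brings a barrier in free energy (low modes after Grimme, 1 atm) above the separated molecules at ωB97M-V/def2-TZVP//B3LYP-D3(BJ)/ma-def2-SVP (with p functions on hydrogen) in a conductor-like polarizable continuum model of acetonitrile that comes to 31.4 kcal/mol.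

One choice is still open. The standard state is the reference pressure or concentration of each species, and a free energy is quoted for that reference. Changing that reference for the harmonic treatment yields a barrier in free energy (harmonic, 1 M) above the separated molecules at ωB97M-V/def2-TZVP//B3LYP-D3(BJ)/ma-def2-SVP (with p functions on hydrogen) in a conductor-like polarizable continuum model of acetonitrile that comes to 28.7 kcal/mol. The same change for the low-mode treatment yields a barrier in free energy (low modes after Grimme, 1 M) above the separated molecules at ωB97M-V/def2-TZVP//B3LYP-D3(BJ)/ma-def2-SVP (with p functions on hydrogen) in a conductor-like polarizable continuum model of acetonitrile that comes to 29.5 kcal/mol.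

Every entry so far starts from the two molecules apart. The reactant end of the path is a minimum of its own, though: the complex of the two partners. Taking that minimum as our zero, we write a barrier in electronic energy above the complex of the two partners at ωB97M-V/def2-TZVP//B3LYP-D3(BJ)/ma-def2-SVP (with p functions on hydrogen) in a conductor-like polarizable continuum model of acetonitrile that comes to 21.4 kcal/mol. From the same zero, the low-mode free energy gives a barrier in free energy (low modes after Grimme, 1 atm) above the complex of the two partners at ωB97M-V/def2-TZVP//B3LYP-D3(BJ)/ma-def2-SVP (with p functions on hydrogen) in a conductor-like polarizable continuum model of acetonitrile that comes to 21.7 kcal/mol.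

How far apart do the two zeros lie? Counted from the complex of the two partners the barrier in electronic energy at B3LYP-D3(BJ)/ma-def2-SVP (with p functions on hydrogen) in a conductor-like polarizable continuum model of acetonitrile is 4.9 kcal/mol higher than counted from the separated molecules. One caution: in a basis of this size each partner borrows the other's basis functions once the two are close, which lowers the complex and the transition state by a few kcal/mol against the separated molecules (basis-set superposition).

Where does the step lead, once the sulfur and C6 are joined and bromide has left? The path has a -5.3 kcal/mol reaction energy in electronic energy between the minima at the two ends of the path at B3LYP-D3(BJ)/ma-def2-SVP (with p functions on hydrogen) in a conductor-like polarizable continuum model of acetonitrile. The calculation also has a -5.7 kcal/mol reaction energy in electronic energy between the minima at the two ends of the path at ωB97M-V/def2-TZVP//B3LYP-D3(BJ)/ma-def2-SVP (with p functions on hydrogen) in a conductor-like polarizable continuum model of acetonitrile.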